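`[c:5]1([c:4](ccc[cH:2]1)[CH3:10])-[n:3]1[c:6]([CH2:7]O)cc[c:1]1/[CH:9]=C1\OC(c2c(=O)[nH]c(C)cc21)=O`

A pyridone ring, bearing a methyl group and a ring carbonyl, is fused to a lactone, and the lactone carbon that holds the ring oxygen is doubly bonded to an exocyclic alkene carbon. That alkene carbon is joined to C1 of a pyrrole, whose ring nitrogen N3 is in turn bonded to C5 of a benzene ring. The molecule is drawn here: `[c:5]1([c:4](ccc[cH:2]1)[CH3:10])-[n:3]1[c:6]([CH2:7]O)cc[c:1]1/[CH:9]=C1\OC(c2c(=O)[nH]c(C)cc21)=O`.

Both energies and geometries were computed with a neural network potential, OrbMol v2. Attention rests on N3-C5, the single bond linking the pyrrole to the benzene ring, while every other bond of the framework stays in place. The step is a rotation around the bond linking two aromatic rings, by way of the flat form. Of the four atoms beside the axis, C1 bears an alkene or imine carbon, C6 bears a methylene carbon, C4 bears a methyl group and C2 bears a hydrogen. H9 sits on that alkene carbon, H7 on the methylene carbon beside its hydroxyl group, H10 on the methyl group and H2 on C2 itself. Going through the plane brings C1 past C2 and C6 past C4.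

The drawing leaves several matters open. How far must the benzene ring travel between the forms at either end? Which hydrogens come nearest each other on each edge as the rings pass? Does the axis stretch at the transition state, and does the angle at C5 open? How much energy does the passage cost, and does either end form lie below the other?

The torsions come first. The twist about N3-C5 goes from about 80° through 9° in the transition state to about 85°. The torsion angle C1-N3-C5-C4 measures 172° at the saddle. The two edges of the passage come next. Where C1 passes C2, the nearest approach is H9···H2 at 2.06 Å. On the edge where C6 faces C4, the closest contact at the saddle point is H7···H10 at 1.95 Å. The frame around the axis completes the geometry. N3-C5 comes to 1.45 Å at the transition state, against 1.43 Å in the form it leaves and 1.43 Å in the form it reaches. The angle N3-C5-C4 reads 127° at the saddle point, against 119° in the form it leaves and 120° in the form it reaches. The potential imitates ωB97M-V in def2-TZVPD. The energies stand on a single footing. Counting starts at the starting form, in gas-phase electronic energy. This passage carries a barrier of 34.9 kcal/mol. The barrier belongs to one initial conformer. End minus start is 0.1 kcal/mol, too little to call one the lower. The passage with C1 facing C4 was not computed.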